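How high is the barrier in these two amides? I turn to the drawings. Here is compound P: `C([C@H:3]([C:7](=[O:1])[NH:5][c:2]1[n:4]cc(s1)SC)c1ccc(Cl)cc1)(C)(C)C`. Here is compound Q: `Fc1cccc([c:12]1[NH:13][C:11](=[O:10])[C:9]1=C(C)NC2CCCC(=O)C=2[C@@H]1CC(C)C)F`. Behind both geometries and energies stands OrbMol v2, a neural network potential. I read compound P first. C7 carries O1 and C3, and N5 carries H5 and C2. C2 sits in a five-membered ring, with sulfur and N4 as its ring neighbours. A methylthio group hangs on the ring carbon beside that sulfur. C3 is a saturated stereocentre holding a tert-butyl group and a phenyl ring with chlorine at its far position. Now compound Q. C11 carries O10 and C9, and N13 carries H13 and C12. C12 belongs to a benzene ring with fluorine on both carbons beside it. C9 is an alkene carbon in a six-membered ring that also holds a ring nitrogen with its hydrogen, a methyl group and a stereocentre with an isobutyl chain. A second six-membered ring, a ketone, is fused to that ring.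

In each the step is a turn about the carbon-nitrogen bond in an N-aryl amide. I see the same pattern at both axes: a carbonyl carbon at one end, and at the other a nitrogen with a hydrogen and a ring carbon. The differences start one atom out. The carbonyl of compound P leads to a saturated carbon, while that of compound Q leads to an alkene carbon. The nitrogen of compound P holds a ring with sulfur and nitrogen, while that of compound Q holds a fluorinated benzene ring.

I start the walk with compound P. I hold the carbonyl still and let the nitrogen end swing. Before the turn C2 of compound P stands on the side of O1, and after the turn H5 does. At the saddle point the torsion O1-C7-N5-H5 of compound P comes to 61°; it is about 180° before the turn and about 10° after the turn. Before the turn the torsion O1-C7-N5-C2 of compound P is about 0°, at the saddle point -65°, after the turn about -175°. At the transition state both groups on N5 of compound P lean toward O1, one on each face of the carbonyl plane. Now I look at the bonds. Before the turn C7-N5 of compound P is 1.37 Å, at the saddle point 1.46 Å, after the turn 1.38 Å. At the saddle point C7-O1 of compound P comes to 1.20 Å; it is 1.22 Å before the turn and 1.21 Å after the turn. C7-C3 of compound P is 1.52 Å at all three points. I check the nitrogen itself. The angle sum at N5 of compound P is 360° before the turn, about 340° in the transition state and 360° after the turn. C2-N5 of compound P turns as well on the way; at the transition state the twist about C2-N5 (zero when flat) of compound P comes to about 40°; it is about 0° before the turn and about 30° after the turn.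

Compound Q gets the same walk. H13 and C12 of compound Q trade places: H13 is on the side of O10 before the turn, C12 after the turn. C11-N13 of compound Q reads 1.46 Å at the transition state, against 1.38 Å before the turn and 1.39 Å after the turn. The group joined through C9-C11 of compound Q turns as well, and the group joined through N13-C12 of compound Q turns as well.

Now I want the energies. The measure is gas-phase electronic energy, from the starting minimum. I read off a barrier of 18.2 kcal/mol for compound P and a barrier of 12.7 kcal/mol for compound Q. A single starting conformer stands behind each barrier. The step of compound P ends 5.6 kcal/mol above its start. I also note a barrier of 12.6 kcal/mol for the way back of compound P. The second minimum of compound Q sits 1.7 kcal/mol above the first. Each molecule has a single located saddle point here, and others may exist. I take these numbers as they stand. OrbMol v2 was built to copy ωB97M-V in def2-TZVPD. I keep both drawings in view. The molecules differ in more than the groups beside the axis. I set the pair side by side. Compound P has the higher barrier, 5.5 kcal/mol above that of compound Q.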